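`C[C:2]1(C)[CH:6]=[CH:3][CH:8]=[CH:5][S:9]1>>C[C:2](C)=[CH:6]/[CH:3]=[CH:8]\[CH:5]=[S:9]`

`C[C:2]1(C)[S:9][CH:5]=[CH:8][CH:3]=[C:6]1C=O>>C[C:2](C)=[C:6](C=O)/[CH:3]=[CH:8]\[CH:5]=[S:9]`

As drawn, from left to right, either reaction is a six-electron ring opening of a 2H-thiopyran, in which the bond from sulfur to the saturated ring carbon breaks, to an open-chain thiocarbonyl compound with a cis middle double bond.

Both the hydrogen member and the formyl member start from the same skeleton: a six-membered ring of five carbons and one sulfur, with two methyl groups on its one saturated carbon. Going round the ring by labels, that saturated carbon is C2; it is bonded to S9 and to C6, C6 is double-bonded to C3, C3 is singly bonded to C8, C8 is double-bonded to C5, and C5 is bonded to S9. The bond changes are the same in both members. S9-C2 breaks, the ring opens, and no pair of atoms that were apart becomes bonded. Along the chain, C2-C6 rises to a double bond, C6-C3 drops to a single bond, C3-C8 rises to a double bond, C8-C5 drops to a single bond, and S9-C5 rises to a double bond. The one difference is the group on C6: a hydrogen in the hydrogen member, a formyl group in the formyl member. C6 is bonded directly to C2: the group sits next to an atom of the breaking bond, on a carbon that keeps its three neighbours. Each product is an open chain with the two methyl groups on C2 at one end and sulfur at the other, and the formyl member's product still has its formyl group on C6.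

Both kinds of energy are computed on one set of geometries, optimised at B3LYP-D3(BJ)/def2-SVP, with the harmonic frequencies from there; a gap is called only where it is larger than 1.0 kcal/mol; both members' barriers are counted from the reactant at its lowest located minimum; the level B3LYP-D3(BJ)/def2-SVP and the gas phase apply to every barrier here; the zero-point-corrected energy is the electronic energy plus the zero-point energy of the harmonic vibrations.

In electronic energy, the hydrogen member has a barrier of 22.6 kcal/mol and the formyl member one of 24.4 kcal/mol, a gap of 1.8 kcal/mol with the hydrogen member as the lower.

For the hydrogen member the barrier in the zero-point-corrected energy is 21.3 kcal/mol, for the formyl member it is 22.8 kcal/mol; between the two lies a gap of 1.5 kcal/mol, the hydrogen member being the lower.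

The barriers move by -1.3 kcal/mol for the hydrogen member and by -1.6 kcal/mol for the formyl member between electronic energy and the zero-point-corrected energy; the gap, the formyl member's barrier less the hydrogen member's, goes from +1.8 kcal/mol to +1.5 kcal/mol: a move of 0.3 kcal/mol.

With 263 pairs of 242 reactions of this class counted, 1.3 kcal/mol is the median size of a barrier's move and 0.1 kcal/mol that of a gap's; eight of ten gaps move by 0.2 kcal/mol or less; the order that is called in electronic energy, in 160 pairs, stands in the zero-point-corrected energy in 158, is turned round in none and is too close to call in 2; this pair is among those counted.

With a further pair of the class in view, the gap in electronic energy carries over to the zero-point-corrected energy as it is, within 0.2 kcal/mol in eight cases of ten; a barrier by itself moves by 1.3 kcal/mol in the median, at least twice as far as a gap (0.1 kcal/mol); these numbers leave aside how near the harmonic treatment comes to the truth.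

Here the gap moves by 0.3 kcal/mol, which is beyond the allowance of 0.2 kcal/mol; the hydrogen member has the lower barrier in electronic energy and in the zero-point-corrected energy alike: the order holds.

How often such an estimate holds was counted on some computed cases of the class; for further cases it may hold less often.

B3LYP-D3(BJ)/def2-SVP puts the electronic barriers too low: on the same geometries ωB97M-V/def2-TZVP gives 30.9 kcal/mol for the hydrogen member and 30.5 kcal/mol for the formyl member. By those values the two barriers are too close to rank. With zero-point energy, by the same corrections as above, they become 29.6 kcal/mol for the hydrogen member and 28.9 kcal/mol for the formyl member, so there the two barriers are too close to rank.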